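I start at the reactant end of the path, with the two structures as drawn. One partner is `N#C[C:1]#[C:7][CH2:6][B:3]1OCCO1`. I read it atom by atom. The cyano group hangs on C1. C1 and C7 share the triple bond. C7 is joined to the methylene carbon C6, and C6 carries B3. B3 belongs to a five-membered ring with two ring oxygens and two ring carbons.

The other partner is `FC(F)[CH:5]=[O:8]`. C5 is the carbonyl carbon and O8 is its oxygen. C5 also bears a difluoromethyl group and one hydrogen.

Now the product side: `N#C[C:1](=[C:7]=[CH2:6])[C@H:5](C(F)F)[O:8][B:3]1OCCO1`. I compare it with the two partners. C5 is bonded to C1. O8 is bonded to B3. C6 is a methylene end, doubly bonded to C7. The cyano group is still on C1, and the boron ring is intact.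

As drawn, from left to right, this step is a propargylboration of an aldehyde, in which the far end of the triple bond takes the carbonyl carbon over a ring of six.

I list what the drawing demands. C1-C5 forms. B3-O8 forms. C6-B3 breaks. That makes two new bonds and one lost. C7-C6 rises to a double bond. O8-C5 drops to a single bond. C1-C7 drops from triple to double. I commit to this list and move on to the numbers.

I fix my terms now. Unless something else is named, barriers are counted from the complex of the two partners and given in electronic energy, in the gas phase, at B3LYP-D3(BJ)/def2-SVP. Bond orders are Wiberg bond orders in the IAO basis and charges are IAO charges.

I hold on to C1-C5, B3-O8 and C6-B3. Once 2% of the stretch of the path in which the bonds change lies behind, the electronic energy at B3LYP-D3(BJ)/def2-SVP in the gas phase has come to 4.9 kcal/mol above the complex of the two partners; C1-C5 measures 3.01 Å (bond order 0.02), B3-O8 measures 2.16 Å (0.18), C6-B3 measures 1.60 Å (0.90).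

Do these three bonds change together, or one after the other? Along the path B3-O8 changes before C1-C5, and along the path C6-B3 lags behind B3-O8. Along the path C6-B3 and C1-C5 change together. The path runs in one stage.

At what place is each bond half changed? B3-O8 is half changed at 43% of the stretch of the path in which the bonds change, C1-C5 is half changed at 68% of that stretch, and C6-B3 is half changed at 67% of that stretch.

Where does the transition state lie? The transition state is reached at 57% of that stretch.

How high is it? The calculation puts the climb at a barrier of 13.6 kcal/mol above the complex of the two partners, in electronic energy at B3LYP-D3(BJ)/def2-SVP in the gas phase. Beside it stands a barrier of 16.3 kcal/mol above the complex of the two partners, in electronic energy at ωB97M-V/def2-TZVP//B3LYP-D3(BJ)/def2-SVP in the gas phase.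

Which bonds have moved furthest at that saddle point? At the transition state, B3-O8 is further along than C1-C5, and at the transition state, C6-B3 is less advanced than B3-O8.

And how early or late is it? Early or late is judged here by the bond orders: on average the three forming and breaking bonds have come 41% of their way at the transition state (early under 40%, late over 60%), which makes it central; the place on the way, in per cent of the stretch, is a second measure.

I go past the transition state and read C1-C5, B3-O8 and C6-B3 again. Once 97% of the stretch of the path in which the bonds change lies behind, the electronic energy at B3LYP-D3(BJ)/def2-SVP in the gas phase has come to 17.5 kcal/mol below the complex of the two partners; C1-C5 measures 1.59 Å (bond order 0.89), B3-O8 measures 1.37 Å (1.06), C6-B3 measures 2.38 Å (0.09).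

The point at 97% of that stretch is not the path's end: its energy stands 17.8 kcal/mol above the minimum at the product end of the path. The calculation gives a -35.3 kcal/mol reaction energy between the minima at the two ends of the path, in electronic energy at B3LYP-D3(BJ)/def2-SVP in the gas phase.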